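`CC(C)(C)[N:6]([C:8](C)=[O:4])[SiH3:1]>>CC(C)(C)/[N:6]=[C:8](\C)[O:4][SiH3:1]`

`C[C:8](=[O:4])[N:6](c1cccc(F)c1)[SiH3:1]>>C/[C:8]([O:4][SiH3:1])=[N:6]\c1cccc(F)c1`

The two reactions shown share their class: either one, taken from left to right as drawn, is a 1,3-shift of a silyl group from nitrogen to oxygen.

The single change between the two structures is the group on N6: the tert-butyl member carries a tert-butyl group there, the 3-fluorophenyl member a 3-fluorophenyl group. On the left-hand side of each reaction stands an amide: N6 is bonded to the silyl silicon Si1 and to the carbonyl carbon C8, and C8 bears a methyl group and a double bond to O4. On the right-hand side stands its isomer, in which the silyl group is on O4. In both reactions the Si1-O4 bond forms and the Si1-N6 bond breaks; N6-C8 rises to a double bond, and C8-O4 drops to a single bond. The changed group sits on N6, an atom whose bonds change, on each side of both reactions: on the left-hand side N6 bears it beside Si1 and C8, on the right-hand side beside C8 alone. The tert-butyl group is attached to N6 through its quaternary carbon, the 3-fluorophenyl group through a ring carbon. The fluorine of the 3-fluorophenyl group stands further off, on the ring position meta to that carbon.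

For both members the reaction energy is taken between the reactant and the product, each at its lowest located minimum, right-hand side less left-hand side; the four reaction energies are computed at B3LYP-D3(BJ)/def2-SVP for the gas phase; the four numbers rest on the structures optimised at B3LYP-D3(BJ)/def2-SVP, on which the harmonic frequencies are computed at the same level; reaction energies are ranked with their signs, the more negative being the lower, and not ranked at 1.0 kcal/mol or less apart; the zero-point-corrected energy of a molecule is its electronic energy together with what its harmonic vibrations hold at absolute zero. In electronic energy, -0.1 kcal/mol is computed as the reaction energy of the tert-butyl member, 2.4 kcal/mol as that of the 3-fluorophenyl member; the two differ by 2.5 kcal/mol, with the tert-butyl member the lower. In the zero-point-corrected energy the tert-butyl member shows a reaction energy of -0.8 kcal/mol, the 3-fluorophenyl member one of 2.5 kcal/mol: a difference of 3.3 kcal/mol, and the tert-butyl member lies lower. The 3-fluorophenyl member's reaction energy less the tert-butyl member's equals the energy of an exchange on paper, in which the 3-fluorophenyl member's reaction runs forwards and the tert-butyl member's backwards. From electronic energy to the zero-point-corrected energy, -0.7 kcal/mol is the shift of the tert-butyl member's reaction energy and +0.1 kcal/mol that of the 3-fluorophenyl member's; the difference reads +2.5 kcal/mol in electronic energy and +3.3 kcal/mol in the zero-point-corrected energy and so changes by 0.8 kcal/mol. From 160 reactions of this class 216 pairs were formed and counted: by size, reaction energies shift by 0.4 kcal/mol in the median and differences change by 0.2 kcal/mol; eight in ten differences change by no more than 0.3 kcal/mol; a lower member can be named in electronic energy in 95 pairs: in the zero-point-corrected energy the same member is lower in 87, the other in none, and the call is too close in 8; this pair is part of that count. If the pair is a new one of this class, the difference in the zero-point-corrected energy can be put equal to the one in electronic energy, a rule that is off by 0.3 kcal/mol or less eight times out of ten; the lower member stays the lower in 87 of 95 pairs that can be ranked; for a single reaction energy the median shift is 0.4 kcal/mol, two times the difference's 0.2 kcal/mol or more; the accuracy of the harmonic treatment is not what these counts test. Held against that rule, this pair's difference changes by 0.8 kcal/mol, outside the rule's 0.3 kcal/mol; the ranking is the same both times: the tert-butyl member lies lower in electronic energy and in the zero-point-corrected energy.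

How often such an estimate holds was counted on some computed cases of the class; for further cases it may hold less often.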